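`COC(=O)[C@:9]12CC(C)(C)[C@H:6]([CH:5]=[CH:2]1)[O:1][C:7]2=O>>COC(=O)[C:9]1=[CH:2][CH:5]=[CH:6]C(C)(C)C1.O=[C:7]=[O:1]`

`COC(=O)[C@:9]12C[C@@](C)([N+](=O)[O-])[C@H:6]([CH:5]=[CH:2]1)[O:1][C:7]2=O>>COC(=O)[C:9]1=[CH:2][CH:5]=[CH:6][C@](C)([N+](=O)[O-])C1.O=[C:7]=[O:1]`

The pair shown is made of two reactions of a single class: each time, from left to right as drawn, a retro-Diels-Alder loss of carbon dioxide from the bicyclic adduct of a 2-pyrone and an alkene.

One change separates the two reactions: the methyl member has two methyl groups on the ring carbon bonded to C6, and in the nitro member a nitro group replaces one of those two methyl groups. Left-hand side, both members: one bicyclic molecule, with three two-atom bridges between its two bridgehead carbons. The bridgeheads are C9, which bears the ester group, and C6, which bears a hydrogen. One bridge is the double bond C2-C5. One is the ring ester link O1-C7, with O1 on C6, and C7 on C9 and carrying a carbonyl oxygen. The third is a methylene on C9 plus the carbon with the changed group on C6. Right-hand side, both members: two molecules. One is carbon dioxide, made of C7, O1 and the carbonyl oxygen. The other is a six-membered carbon ring with two double bonds and the ester group. Now the bonds. C9-C7 and C6-O1 break. C9-C2, C5-C6 and O1-C7 each rise to a double bond, and C2-C5 drops to a single bond. The changed group sits next to an atom whose bonds change: its carbon is bonded to C6 on the left-hand side. On the right-hand side that carbon is bonded to C6 again, now an end of the double bond C5-C6, with the methylene between it and C9.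

The four numbers rest on the structures optimised in the gas phase; neither the kind of energy nor the level changes: each number is an electronic reaction energy at B3LYP-D3(BJ)/def2-SVP; lower means further towards the negative; at 1.0 kcal/mol or less apart, two reaction energies are too close to call; one definition serves both members: right-hand side less left-hand side, taken between the separate, relaxed molecules of the two sides.

The methyl member has a reaction energy of -8.7 kcal/mol in the gas phase, the nitro member one of -10.4 kcal/mol: a difference of 1.7 kcal/mol, and the nitro member lies lower.

Taken in a conductor-like polarizable continuum model of toluene, the reaction energy is -7.4 kcal/mol in the methyl member's case and -9.6 kcal/mol in the nitro member's: a difference of 2.2 kcal/mol, and the nitro member lies lower.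

The difference, the nitro member's reaction energy less the methyl member's, is itself a reaction energy: that of a formal exchange, the nitro member's reaction run forwards and the methyl member's run backwards.

The step from the gas phase to the conductor-like model of toluene changes the reaction energy of the methyl member by +1.3 kcal/mol and that of the nitro member by +0.8 kcal/mol; the difference was -1.7 kcal/mol and becomes -2.2 kcal/mol: a change of 0.5 kcal/mol.

The count for this class covers 107 pairs built from 109 reactions: this change of medium shifts a reaction energy by 1.9 kcal/mol and the difference within a pair by 0.3 kcal/mol, median sizes; in eight pairs out of ten the difference changes by at most 0.5 kcal/mol; a lower member can be named in the gas phase in 50 pairs: in the conductor-like model of toluene the same member is lower in 45, the other in none, and the call is too close in 5; the pairs counted for the class include this pair.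

If a pair is a new one of this class, take the difference in the conductor-like model of toluene to be its value in the gas phase: within 0.5 kcal/mol of that value eight times out of ten; the lower member stays the lower in 45 of 50 pairs that can be ranked; for a single reaction energy the median shift is 1.9 kcal/mol: at least twice a difference's 0.3 kcal/mol; whether the continuum model is right in itself, these counts do not say.

This pair: a change of 0.5 kcal/mol in the difference, within the 0.5 kcal/mol that covers eight pairs in ten; and the nitro member keeps the lower reaction energy from the gas phase to the conductor-like model of toluene.

How often such an estimate holds was counted on some computed cases of the class; for further cases it may hold less often.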